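In the reaction `CC[C@@:1]1(c2ccccc2F)[CH2:2][C:6](=O)[O:5]1>>CC[C:1](c1ccccc1F)=[CH2:2].O=[C:6]=[O:5]`, C1 carries an ethyl group and an ortho-fluorophenyl group, and C2 is a methylene carbon with two hydrogens. The step drawn here, read from left to right, is a loss of carbon dioxide from a beta-lactone ([2+2] cycloreversion to an alkene). The reactant `CC[C@@:1]1(c2ccccc2F)[CH2:2][C:6](=O)[O:5]1` contains a four-membered ring that runs from C1 to C2, on to C6 and O5, and back to C1. C1 is the stereocentre of the reactant, and its ring bonds go to C2 and to O5. C6 is a carbonyl carbon: besides its ring bonds to C2 and O5, it holds a doubly bonded oxygen that bears no label. Two bonds break: C2-C6 and C1-O5. C1-C2 rises to a double bond in the alkene `CC[C:1](c1ccccc1F)=[CH2:2]`, where C2 is a terminal methylene end. O5-C6 rises to a double bond in carbon dioxide, `O=[C:6]=[O:5]`, where C6 stands between O5 and the unlabelled oxygen. The stereocentre at C1 has no counterpart in the alkene. The geometries are those optimised in the gas phase, and a solvent model enters by single-point energies on them; barriers are told in electronic energy, at B3LYP-D3(BJ)/def2-SVP; the zero of every barrier is the reactant at its lowest located minimum. This step has a barrier of 35.1 kcal/mol in the gas phase and one of 32.2 kcal/mol in a conductor-like polarizable continuum model of toluene: a change of -2.9 kcal/mol. Among the steps counted for the class, 172 in all, the shift of the barrier has -2.1 kcal/mol as its median and -3.5 kcal/mol to -0.3 kcal/mol as the span of eight in ten; this step belongs to those counted and lies within that span. Where a further step of this class comes in, its barrier in the gas phase less 2.1 kcal/mol stands for the one in the conductor-like model of toluene; the margin that goes with the estimate is 1.8 kcal/mol, the span's greatest distance from the median; the margin takes up the spread of the shift: how near a continuum model comes to a real solvent is another matter; the margin of this class is larger than half of its median shift (1.8 kcal/mol against 2.1 kcal/mol): in eight of ten counted steps the barrier shifts the same way, by -3.5 kcal/mol at one end and -0.3 kcal/mol at the other. For the step at hand, 35.1 kcal/mol less 2.1 kcal/mol gives 33.0 kcal/mol; the calculation in the conductor-like model of toluene gives 32.2 kcal/mol, and that leaves 0.8 kcal/mol, inside the margin; had nothing been taken off, 2.9 kcal/mol would lie between the two.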